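The bonds to be made and broken can be read from the labelled reaction `O=[N+]([O-])c1cccc([C:2]#[N+:8][N-:6][CH:9]=[CH2:1])c1>>O=[N+]([O-])c1cccc([C:2]2=[N:8][N:6]=[CH:9][CH2:1]2)c1`. The step drawn here, read from left to right, is a 1,5-electrocyclisation of an N-vinyl nitrile imine. One bond has to be made, C2-C1, and no link between two atoms has to be broken outright; the remaining changes lie in the bond orders along the chain. In the reactant, the five atoms C2, N8, N6, C9 and C1 form an open chain. C2 stands at one end of it and carries a benzene ring, and that ring bears a nitro group meta to C2. C2 is joined to N8 by a triple bond. N8 has a formal positive charge and its neighbour N6 a formal negative charge, while the nitro group holds its own separate pair of formal charges. N6 is joined by a single bond to C9, which bears one hydrogen. C9 is joined by a double bond to C1, the methylene end of the chain, with two hydrogens. The two atoms to be joined are the ends of the chain: the ring-bearing carbon C2 and the methylene carbon C1. In the same step, C9-C1 drops to a single bond, N6-C9 rises to a double bond, and the triple bond C2-N8 becomes a double bond. The product has a new five-membered ring, closed by C2-C1, in which C2 still bears the benzene ring, C1 is a ring methylene with its two hydrogens, and C9 keeps its hydrogen; the formal charges of the chain are gone. Barriers from the reactant at its lowest located minimum, in electronic energy, in the gas phase, on geometries optimised at B3LYP-D3(BJ)/def2-SVP. 19.6 kcal/mol at B3LYP/def2-SVP, 17.7 kcal/mol at B3LYP-D3(BJ)/def2-SVP: this step's barrier moves by -1.9 kcal/mol between the two. Among the 99 steps of its class computed alike the median move is -1.5 kcal/mol; between -2.0 kcal/mol and -0.7 kcal/mol lie eight of ten: this step lies inside that span. For a next step of this class computed alike: add the class's median to the barrier at B3LYP/def2-SVP and allow for 0.8 kcal/mol: in eight of ten or more of these steps the sum lay that near the barrier at B3LYP-D3(BJ)/def2-SVP. This step's own sum, 18.1 kcal/mol, misses its barrier at B3LYP-D3(BJ)/def2-SVP by 0.4 kcal/mol: within the allowance; taken as it is, the barrier at B3LYP/def2-SVP misses that at B3LYP-D3(BJ)/def2-SVP by 1.9 kcal/mol; this step is one of the 99 steps counted.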